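`C[N:8]1[C:7](=[O:3])[C:1](=O)[C:4](Cl)=[C:6]1C1CCCC1`

A: Start at the ring as drawn. N8 carries a methyl group, C6 carries the cyclopentyl group and C4 carries the chlorine. C7 and C1 are neighbouring carbonyl carbons, and C7 is also bonded to N8.

B: And the step itself?

A: The step as drawn runs `C[N:8]1[C:7](=[O:3])[C:1](=O)[C:4](Cl)=[C:6]1C1CCCC1>>C/[N:8]=[C:6](\C1CCCC1)[C:4](Cl)=[C:1]=O.[C-:7]#[O+:3]`. The step drawn here, read from left to right, is a loss of carbon monoxide from a pyrrole-2,3-dione to an imidoylketene.

B: Which bonds go?

A: Two bonds break, N8-C7 and C7-C1, and C7 leaves with O3 as carbon monoxide. The five-membered ring opens to a chain. N8-C6 rises to a double bond, C7-O3 rises to a triple bond, C1-C4 gains double-bond character, and C4-C6 drops to a single bond.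

B: What would one expect from the structures alone?

A: The forecaster reasoned that C7-C1 would be weak because it joins two carbonyl carbons. The forecaster thought that N8-C7 would resist as an amide bond stiffened by the nitrogen lone pair. The forecaster expected C7-C1 to change before N8-C7. A path in two stages should result, with carbon-carbon cleavage and then release from nitrogen.

B: And the place of the saddle point, and its height?

A: The forecaster judged the step to be somewhat uphill, so the transition state should lie late. The cost of breaking the weak bond and then the amide bond was thought to fix the barrier.

B: Now the calculation. What is the setting?

A: The setting, unless another is named: electronic energy, B3LYP-D3(BJ)/def2-SVP, the gas phase, with a barrier measured from the minimum at the reactant end of the path. Bond orders are Wiberg bond orders in the IAO basis.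

B: What do N8-C7 and C7-C1 look like near the start of the stretch?

A: 2% of the way along the stretch of the path in which the bonds change, the electronic energy at B3LYP-D3(BJ)/def2-SVP in the gas phase lies 9.4 kcal/mol above the minimum at the reactant end of the path; N8-C7 measures 1.41 Å (bond order 1.09), C7-C1 measures 1.72 Å (0.77).

B: Where does the transition state lie?

A: 63% of the stretch of the path in which the bonds change lies before the transition state. The blind forecast that the transition state would be late holds: the two breaking bonds have made 78% of their change in bond order at the transition state, on average: by that measure (under 40% early, over 60% late) it is late; where it lies on the way, in per cent of the stretch, is another measure.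

B: How high is it?

A: At the saddle point the calculation gives a 50.2 kcal/mol barrier in electronic energy above the minimum at the reactant end of the path at ωB97M-V/def2-TZVP//B3LYP-D3(BJ)/def2-SVP in the gas phase. The path itself shows a 52.7 kcal/mol barrier in electronic energy above the minimum at the reactant end of the path at B3LYP-D3(BJ)/def2-SVP in the gas phase. The blind forecast of 33.0 kcal/mol for the barrier in electronic energy above the minimum at the reactant end of the path at B3LYP-D3(BJ)/def2-SVP in the gas phase was 19.7 kcal/mol too low.

B: Do N8-C7 and C7-C1 change together or one after the other?

A: The blind forecast that C7-C1 would change before N8-C7 along the path stays open: the calculation does not settle it. N8-C7 has made half of its change by 39% of the stretch of the path in which the bonds change. C7-C1 has made half of its change by 41% of that stretch.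

B: And the overall course of the bond changes?

A: The blind forecast that the path would run in two stages does not hold: along the path the bonds change in one stage.

B: What do the same two bonds at C7 look like near the close of the stretch?

A: 98% of the way along the stretch of the path in which the bonds change, the electronic energy at B3LYP-D3(BJ)/def2-SVP in the gas phase lies 49.0 kcal/mol above the minimum at the reactant end of the path; N8-C7 measures 2.51 Å (bond order 0.11), C7-C1 measures 2.81 Å (0.03). The point at 98% of that stretch is not the path's end: its energy stands 4.8 kcal/mol above the minimum at the product end of the path. The step has a reaction energy of 44.2 kcal/mol in electronic energy between the minima at the two ends of the path at B3LYP-D3(BJ)/def2-SVP in the gas phase. This step's reaction energy is better taken from ωB97M-V/def2-TZVP, which on the same geometries gives +36.6 kcal/mol.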